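`CCO[C:1]1=[CH:6][CH2:9][S:2](=O)(=O)[CH2:3][CH:10]=[CH:4]1`

All right, let us begin with what the drawing hands us. The reactant is a seven-membered ring. S2 carries two oxygens and is bonded to the methylene carbons C3 and C9. C9 is joined to C6, and C3 is joined to C10. C1-C6 is drawn double, and so is C4-C10. The ethoxy group stands on C1, which links C6 and C4.

Here is the step on our board: `CCO[C:1]1=[CH:6][CH2:9][S:2](=O)(=O)[CH2:3][CH:10]=[CH:4]1>>CCO/[C:1]([CH:6]=[CH2:9])=[CH:4]/[CH:10]=[CH2:3].O=[S:2]=O`.

As drawn, from left to right, this step is a cheletropic loss of sulfur dioxide from a 2,7-dihydrothiepine 1,1-dioxide to a hexa-1,3,5-triene whose middle double bond is cis along the chain.

As drawn, C9-S2 and C3-S2 break, and S2 leaves with its two oxygens. C9-C6 rises to a double bond and C6-C1 drops to a single bond. C10-C3 rises to a double bond and C4-C10 drops to a single bond. C1-C4 rises to a double bond as well.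

From these structures one would expect C3 and C9 to behave alike, both being methylene carbons flanked by a double bond and the sulfonyl group. The forecaster reasoned that the ethoxy group on C1 would break that symmetry. The forecaster argued, mistakenly, that loosening C3-S2 should put positive character on an allylic carbon that the ethoxy oxygen would stabilize through C4 and C10; in fact that charge can spread to C4 and C6, but not to the ethoxy-bearing C1. Loosening C9-S2 would put that character next to C6 and, the forecaster wrongly supposed, should give it less stabilization; in fact it gets more, since charge on C9 can spread to C1 and its oxygen. On those mistaken premises, C3-S2 was expected to stretch ahead of C9-S2. The forecaster pictured a single stage through one transition state, with no discrete intermediate. The ethoxy group should also lower the barrier somewhat. The forecaster concluded that the transition state should be central, since much bond stretching would be needed while the energy released would pull it forward.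

We agree on one convention: unless something else is named, an energy here is an electronic energy at B3LYP-D3(BJ)/def2-SVP in the gas phase, and a barrier is counted from the minimum at the reactant end of the path. Likewise, bond orders are Wiberg bond orders in the IAO basis.

Where does the transition state lie? The transition state comes at 50% of the stretch of the path in which the bonds change. Our eyes go to C9-S2 and C3-S2 there: At 50% of the stretch of the path in which the bonds change the electronic energy at B3LYP-D3(BJ)/def2-SVP in the gas phase is 18.5 kcal/mol above the minimum at the reactant end of the path, with C9-S2 at 2.55 Å (bond order 0.19), C3-S2 at 2.18 Å (0.39). On the position of the saddle point, the blind forecast that the transition state would be central does not hold: the two breaking bonds have made 62% of their change in bond order at the transition state, on average: by that measure (under 40% early, over 60% late) it is late; where it lies on the way, in per cent of the stretch, is another measure.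

And C9-S2 against C3-S2: do they change together, or one ahead of the other? The blind forecast that C3-S2 would change before C9-S2 along the path does not hold: along the path C3-S2 lags behind C9-S2. C9-S2 reaches half of its change at 33% of the stretch of the path in which the bonds change, and C3-S2 reaches half of its change at 50% of that stretch. The blind forecast that the path would run in one stage holds: along the path the bonds change in one stage.

How high is the climb? The calculation gives a barrier in electronic energy above the minimum at the reactant end of the path at ωB97M-V/def2-TZVP//B3LYP-D3(BJ)/def2-SVP in the gas phase that comes to 35.7 kcal/mol. On the path's own profile we have a barrier in electronic energy above the minimum at the reactant end of the path at B3LYP-D3(BJ)/def2-SVP in the gas phase that comes to 18.5 kcal/mol. The blind forecast of 26.0 kcal/mol for the barrier in electronic energy above the minimum at the reactant end of the path at B3LYP-D3(BJ)/def2-SVP in the gas phase was 7.5 kcal/mol too high.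

Then we look again at C9-S2 and C3-S2: At 98% of the stretch of the path in which the bonds change the electronic energy at B3LYP-D3(BJ)/def2-SVP in the gas phase is 14.2 kcal/mol above the minimum at the reactant end of the path, with C9-S2 at 2.98 Å (bond order 0.03), C3-S2 at 2.66 Å (0.11). The point at 98% of that stretch is not the path's end: its energy stands 4.7 kcal/mol above the minimum at the product end of the path. The calculation arrives at a 9.5 kcal/mol reaction energy in electronic energy between the minima at the two ends of the path at B3LYP-D3(BJ)/def2-SVP in the gas phase. The forecaster's expectation that energy would be released does not hold at this level. B3LYP-D3(BJ)/def2-SVP puts this step's reaction energy too low: on the same geometries ωB97M-V/def2-TZVP gives +21.5 kcal/mol.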